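Notes to self on `c1ccc(CC[C:3]#[CH:9])cc1.C[BH:2]C>>C[B:2](C)[C:3](CCc1ccccc1)=[CH2:9]`.

Bonds to make: C3-B2 and C9-H2. Bond to break: B2-H2. So two bonds form and one breaks, and H2 is the atom that changes partner: it starts on boron and ends on carbon.

Left side. `[CH:9]#[C:3]CCc1ccccc1` is a terminal alkyne, with its triple bond between C3 and C9. C9 is the terminal carbon and carries one hydrogen of its own, which stays on C9 through the step. C3 is the internal alkyne carbon, and its substituent is a chain of two methylene groups ending in a phenyl ring. The other partner, `C[BH:2]C`, is dimethylborane: B2 carries two methyl groups and H2, and those are its three bonds as drawn.

The step drawn here, read from left to right, is a hydroboration of an alkyne by a free monomeric borane, boron and hydrogen adding to one side over four centres.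

Now atom by atom, going to `[CH2:9]=[C:3](CCc1ccccc1)[B:2](C)C`. B2 has three bonds here too. Its two methyl groups are untouched, and C3 stands in the place that H2 held, so the product is again a three-coordinate borane, now with an alkenyl group on boron. C3 carries B2, the methylene group of the chain and C9. C9 has become a methylene end, with the former H2 and its original hydrogen as its two hydrogens. C3-C9 is drawn triple on the left and double on the right.

Where everything lands, as drawn: boron goes to the carbon that bears the chain, and H2 goes to the carbon that bears the hydrogen. Both new bonds end on the same pair of alkyne carbons.

What stands at the reacting atoms: on B2, two methyl groups; on C3, a methylene group; on C9, one hydrogen. The phenyl ring stands at the end of the chain, with two methylene groups between it and C3, and it is drawn alike on both sides. All formal charges are zero on both sides of the arrow.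

How far a bond has come means the share that it has made of its change in Wiberg bond order between the path's two ends; energies are electronic, at B3LYP-D3(BJ)/def2-SVP, in the gas phase, counted from the complex of the two partners. The barrier comes to 5.0 kcal/mol, the reaction energy to -45.0 kcal/mol. At the saddle point C3-B2 measures 1.78 Å (bond order 0.53), C9-H2 measures 1.84 Å (bond order 0.13) and B2-H2 measures 1.25 Å (bond order 0.76). 28%: so far, on the mean, the three forming and breaking bonds have come at the saddle point; over 92 steps of the class, computed alike, the median is 28%, and the middle eight tenths run from 21% to 34%: this step lies inside that span. Of these steps the half with a reaction energy of -48.9 kcal/mol or under has its saddle points at a median of 26%, the other half at 29%: 3 points apart, the more downhill half the less far along, but step by step the tie is weak (a correlation of +0.27 between reaction energy and progress; under +0.50): in this class the two halves do not part clearly; this step is of the less downhill half. From class to class: of the 167 classes computed alike, the third whose median reaction energies are the most downhill (-107.9 kcal/mol to -35.0 kcal/mol) has its classes' saddle points at a median of 26%, the middle third 39%, the third at the uphill end (-7.8 kcal/mol to +38.4 kcal/mol) 51%; this step's class, at -48.9 kcal/mol, is of the first third; for related steps textbooks know this direction, the more downhill the earlier the saddle point, as the Hammond postulate. A next step of this step's class has 7 points to allow for around the class's median: eight of ten or more of its steps keep within that.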